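Note to self, for rereading later. The forecaster could see the structures and the bonds that change, and it could see no number from the calculation. The reaction as drawn is `C[S:7]C.C1CC[CH:2]([F:8])C1>>C[S+:7](C)[CH:2]1CCCC1.[F-:8]`. As drawn, from left to right, this step is a bimolecular alkylation of a sulfide by an alkyl halide to a sulfonium salt. Partner A is `C[S:7]C`, which bears S7, and partner B is `[F:8][CH:2]1CCCC1`, which bears C2 and F8.

Reading the drawing first. Partner B is a ring of five carbons carrying one fluorine and nothing else. C2 bears that fluorine, one hydrogen and its two ring neighbours. S7 sits between two methyl groups and carries no charge in partner A. One bond forms, S7-C2, and one breaks, C2-F8. Both partners are neutral as drawn, and the right-hand side has a positive sulfur and a free fluoride anion.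

Now the forecaster's line of thought. It pictured S7 attacking C2 from the side opposite F8. The forecaster reasoned that two neutral partners would have to separate charge, and that this should cost a great deal even in a polar medium. It expected the reaction to be strongly uphill in free energy. The forecaster judged fluoride a poor leaving group, one that would give up little of the strength of its bond to carbon. It thought the sulfide only moderately nucleophilic. The forecaster argued that no group present would offer electronic help. Those points should all push the barrier up, and the forecaster put a figure on it. It reasoned that the transition state should be late because an uphill step with a reluctant leaving group would need C2-F8 stretched past its normal length before S7 was strongly bound. It guessed a length for each of the two bonds, and it expected the new bond to be only partly formed.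

On to the calculation, one item at a time. One convention before any energy: unless something else is named, barriers are counted from the complex of the two partners and given in free energy (low modes after Grimme, 1 M), in a conductor-like polarizable continuum model of acetonitrile, at ωB97M-V/def2-TZVP//B3LYP-D3(BJ)/ma-def2-SVP (with p functions on hydrogen); the geometries were optimised in that medium too.

How high is the climb? Two heights go into these notes, and the first is a barrier that comes to 27.1 kcal/mol above the separated molecules, in electronic energy at B3LYP-D3(BJ)/ma-def2-SVP (with p functions on hydrogen) in a conductor-like polarizable continuum model of acetonitrile. The second is a barrier that comes to 38.6 kcal/mol above the complex of the two partners, in free energy (low modes after Grimme, 1 M) at ωB97M-V/def2-TZVP//B3LYP-D3(BJ)/ma-def2-SVP (with p functions on hydrogen) in a conductor-like polarizable continuum model of acetonitrile. The blind forecast of 42.0 kcal/mol for the barrier in free energy (low modes after Grimme, 1 M) above the complex of the two partners at ωB97M-V/def2-TZVP//B3LYP-D3(BJ)/ma-def2-SVP (with p functions on hydrogen) in a conductor-like polarizable continuum model of acetonitrile lies 3.4 kcal/mol over the calculated value.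

For the overall energetics of the step, next comes a 14.7 kcal/mol reaction energy between the minima at the two ends of the path, in free energy (low modes after Grimme, 1 M) at ωB97M-V/def2-TZVP//B3LYP-D3(BJ)/ma-def2-SVP (with p functions on hydrogen) in a conductor-like polarizable continuum model of acetonitrile.

What does reaching the transition state ask of each partner? The electronic distortion energy of partner B at B3LYP-D3(BJ)/ma-def2-SVP (with p functions on hydrogen) in a conductor-like polarizable continuum model of acetonitrile, 40.4 kcal/mol, is larger than that of partner A, 0.2 kcal/mol. Set against this stands an electronic interaction energy of -13.4 kcal/mol between the two distorted partners at the transition state at B3LYP-D3(BJ)/ma-def2-SVP (with p functions on hydrogen) in a conductor-like polarizable continuum model of acetonitrile.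

A line on the frontier orbitals. Partner A brings the HOMO of partner A at -6.3 eV at B3LYP-D3(BJ)/ma-def2-SVP (with p functions on hydrogen), and partner B brings the HOMO of partner B at -8.6 eV at B3LYP-D3(BJ)/ma-def2-SVP (with p functions on hydrogen). For the pairing of the two partners, the gap from the HOMO of partner A to the LUMO of partner B at B3LYP-D3(BJ)/ma-def2-SVP (with p functions on hydrogen), 6.6 eV, is smaller than the gap from the HOMO of partner B to the LUMO of partner A at B3LYP-D3(BJ)/ma-def2-SVP (with p functions on hydrogen), 9.0 eV.

Geometry next, bond by bond, starting with the new bond. The optimised structures show S7-C2 measuring 1.84 Å at the product end of the path and S7-C2 measuring 2.47 Å at the transition state. The forecast of 2.35 Å for S7-C2 is 0.12 Å shorter than the calculated value and counts as a hit.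

Now the bond that is lost. Here the path offers C2-F8 measuring 1.43 Å at the reactant end of the path and C2-F8 measuring 2.17 Å at the transition state. The forecast of 2.05 Å for C2-F8 is 0.12 Å shorter than the calculated value and counts as a hit.

How far has each bond come at the top of the climb? The bond orders are of Wiberg's kind, in the IAO basis, at B3LYP-D3(BJ)/ma-def2-SVP (with p functions on hydrogen). The structure carries an S7-C2 bond order of 0.42 at the transition state and a C2-F8 bond order of 0.23. S7-C2 has made 45% of its change in bond order, and C2-F8 has made 74% of its change in bond order. C2-F8 is further along than S7-C2 at the transition state, and along the path C2-F8 changes before S7-C2. Along the path the bonds change in one stage. Worth writing down as well is a synchronicity of 0.75 at the transition state. On average the two forming and breaking bonds stand at 60% of their change in bond order at the transition state. The blind forecast that the transition state would be late does not hold: this is a central transition state.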